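Chlorine stands on the carbon end of one partner, and a ring carbonyl group stands next to each carbon of the reacting alkene in the other, in the reaction drawn as `Cl[C:4]#[N+:6][O-:3].O=C1C=C(Br)C(=O)[CH:5]=[CH:2]1>>O=C1C=C(Br)C(=O)[C@@H:5]2[O:3][N:6]=[C:4](Cl)[C@H:2]12`. The step drawn here, read from left to right, is a 1,3-dipolar cycloaddition of a nitrile oxide to an alkene. The nitrile oxide `[O-:3][N+:6]#[C:4]Cl` is a chain of the three atoms C4, N6 and O3, with a triple bond between C4 and N6, a formal positive charge on N6 and a formal negative charge on O3. C4 carries chlorine as its one substituent. The alkene partner `O=C1[CH:2]=[CH:5]C(=O)C(Br)=C1` is a bromoquinone: a six-membered carbon ring with two carbonyl groups para to each other and two carbon-carbon double bonds. Bromine sits on one of these double bonds. The other double bond, C2-C5, is the one that reacts, and each of its carbons carries one hydrogen. C2 is bonded to one carbonyl carbon, and that carbonyl carbon is also bonded to the ring CH of the brominated double bond. C5 is bonded to the other carbonyl carbon, which is also bonded to the carbon bearing bromine. Two bonds form: C4-C2, from the carbon end of the nitrile oxide, and O3-C5, from its oxygen end. C4-N6 drops to a double bond, and C2-C5 drops to a single bond. The product has a new five-membered ring of C5, O3, N6, C4 and C2, which shares the C2-C5 bond with the six-membered ring. C2 and C5 are now stereocentres that each keep one hydrogen, C4 keeps its chlorine, and N6 and O3 carry no formal charge. On geometries from B3LYP-D3(BJ)/def2-SVP throughout: electronic energies in the gas phase, with barriers from the complex of the two partners. From the separated molecules this step's barrier at B3LYP-D3(BJ)/def2-SVP reads 1.0 kcal/mol; they first bind to a complex 8.0 kcal/mol below them, and from that complex the barriers here are counted. Keep basis-set superposition in mind: with a double-zeta basis, partners that sit close use each other's basis functions, so the complex and the saddle point both come out a few kcal/mol too low relative to the separated molecules. Between B3LYP-D3(BJ)/def2-SVP and B3LYP-D3(BJ)/def2-TZVP this step's barrier moves by +0.8 kcal/mol: from 9.0 kcal/mol to 9.8 kcal/mol. The class's own record, 1,474 steps computed alike: a median move of +0.7 kcal/mol, eight of ten from +0.1 kcal/mol to +1.2 kcal/mol: this step lies inside that span. The barrier at B3LYP-D3(BJ)/def2-SVP with the class's median added came within 0.6 kcal/mol of the barrier at B3LYP-D3(BJ)/def2-TZVP in eight of ten or more of these steps: allow for as much on a next step of the class. For this step the sum is 9.7 kcal/mol and the barrier at B3LYP-D3(BJ)/def2-TZVP 9.8 kcal/mol: 0.1 kcal/mol apart, within the allowance; taken as it is, the barrier at B3LYP-D3(BJ)/def2-SVP misses that at B3LYP-D3(BJ)/def2-TZVP by 0.8 kcal/mol; this step is one of the 1,474 steps counted.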